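Question: for the reaction `CC(C)(C)[S-:1].[CH3:4][CH2:5][Br:9]>>CC(C)(C)[SH:1].[CH2:4]=[CH2:5].[Br-:9]`, describe from the structures which bonds change, and follow the computed path from the reactant end to the product end, stating where the transition state lies and how the bond changes are ordered.

Answer. Start with the groups on and next to the reacting atoms. In `CC(C)(C)[S-:1]` the sulfur S1 carries the negative charge and is bonded to one carbon only, a quaternary carbon that holds three methyl groups. In `[CH3:4][CH2:5][Br:9]` the carbon C5 is a methylene group that carries the bromine Br9, and its neighbour C4 is the methyl carbon of the ethyl chain; H4 is one of the hydrogens on C4. The products are the thiol `CC(C)(C)[SH:1]`, ethene `[CH2:4]=[CH2:5]` and bromide `[Br-:9]`.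

Comparing the two sides gives the list of changes. S1-H4 forms. H4-C4 breaks. C5-Br9 breaks. C4-C5 rises to a double bond. The negative charge, drawn on sulfur at the start, is drawn on bromine at the end. The shape of the transition state in the calculation is anti.

Three things are open. Where on the path does the transition state lie? How high is it? Does the hydrogen leave carbon and arrive at sulfur in one motion, or one after the other?

Two conventions are needed for what comes next. On the bond measures, the bond orders are of Wiberg's kind, in the IAO basis and the charges are IAO charges. On the energies, barriers are counted from the complex of the two partners; the geometries were optimised in that medium too; unless something else is named they are given in electronic energy, in a conductor-like polarizable continuum model of acetonitrile, at B3LYP-D3(BJ)/ma-def2-SVP (with p functions on hydrogen).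

Now walk the path. At the reactant end, look at three distances: how close S1 stands to H4, what the carbon-hydrogen bond H4-C4 still holds, and what the bond from C5 to the bromine still holds. In the calculation, at 26% of the stretch of the path in which the bonds change the electronic energy at B3LYP-D3(BJ)/ma-def2-SVP (with p functions on hydrogen) in a conductor-like polarizable continuum model of acetonitrile is 9.6 kcal/mol above the complex of the two partners, with S1-H4 at 2.21 Å (bond order 0.11), H4-C4 at 1.13 Å (0.80), C5-Br9 at 2.30 Å (0.75).

The next thing to look for is the top of the profile. As for its place, the transition state comes at 54% of the stretch of the path in which the bonds change. Going by the bonds themselves, judged by how far the bond changes have come, the transition state is central. The three changing bonds can be compared there: at the transition state, H4-C4 and S1-H4 are about equally far along, and C5-Br9 is further along than S1-H4 at the transition state.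

How high is this point? The path's own level yields a 15.5 kcal/mol barrier in electronic energy above the complex of the two partners at B3LYP-D3(BJ)/ma-def2-SVP (with p functions on hydrogen) in a conductor-like polarizable continuum model of acetonitrile. A second level on the same geometries yields a 24.6 kcal/mol barrier in electronic energy above the complex of the two partners at ωB97M-V/def2-TZVP//B3LYP-D3(BJ)/ma-def2-SVP (with p functions on hydrogen) in a conductor-like polarizable continuum model of acetonitrile.

The question on the hydrogen concerns the pair of bonds that share H4. For this pair, along the path H4-C4 and S1-H4 change together. On the profile as a whole, the path has a single stage.

Finally, go to the product end and look at the same three contacts again: the thiol's bond from S1 to H4, the gap between H4 and C4, and the distance of the bromide from C5. There, at 99% of the stretch of the path in which the bonds change the electronic energy at B3LYP-D3(BJ)/ma-def2-SVP (with p functions on hydrogen) in a conductor-like polarizable continuum model of acetonitrile is 3.4 kcal/mol below the complex of the two partners, with S1-H4 at 1.36 Å (bond order 0.90), H4-C4 at 1.97 Å (0.06), C5-Br9 at 2.96 Å (0.04).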